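The bonds to be made and broken in `CN(C)C(=O)c1cc[c:6]([O:2][C:7](C)=[S:4])cc1>>CN(C)C(=O)c1cc[c:6]([S:4][C:7](C)=[O:2])cc1` are C6-S4, which forms, and C6-O2, which breaks. The step drawn here, read from left to right, is a 1,3 shift of an aryl group from oxygen to sulfur in O-aryl thiono compounds. The reactant is built on a benzene ring with two substituents para to each other. One of the two substituted ring carbons is C6, the reacting carbon: it has two ring neighbours and bears O2 as its third partner, and it carries no hydrogen. The ring carbon para to C6 carries the dimethylamide group, attached through its carbonyl carbon, with two methyl groups on its nitrogen. O2 links the ring to the thiono unit: it has a single bond to C6 on one side and a single bond to C7 on the other. C7 has three neighbours: O2, a methyl group, and S4, which is joined to it by a double bond. S4 has no other partner in the reactant, and the path from S4 to C6 runs through C7 and O2. No atom in the drawing carries a formal charge. In the product, C6 bears S4 in place of O2, and S4 now links the ring to C7. C7-S4 drops to a single bond, while O2-C7 rises to a double bond, which leaves O2 as a carbonyl oxygen bonded to C7 alone. Counted from the reactant at its lowest located minimum: electronic energies, gas phase, geometries from B3LYP-D3(BJ)/def2-SVP throughout. Between B3LYP/def2-SVP and B3LYP-D3(BJ)/def2-SVP this step's barrier moves by -0.4 kcal/mol: from 41.2 kcal/mol to 40.8 kcal/mol. That move has a median of -0.2 kcal/mol in its class (253 steps computed alike) and runs from -0.5 kcal/mol to +0.3 kcal/mol in eight of ten: this step lies inside that span. A small median move, -0.2 kcal/mol: the allowance is what to mind; for a next step computed alike expect the barrier at B3LYP-D3(BJ)/def2-SVP within 0.5 kcal/mol of its barrier at B3LYP/def2-SVP plus the class's median: no fewer than eight of ten counted steps lay within the allowance. By themselves this step's two barriers differ by 0.4 kcal/mol; the class's median added gives a sum of 41.0 kcal/mol, 0.2 kcal/mol away: within the allowance. This step is itself among the 253 steps counted.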